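The azide `N#CC[N:1]=[N+:2]=[N-:9]` carries a cyanomethyl group on N1: a methylene carbon links N1 to a cyano group. That chain is the azide's one substituent. N2 is the central nitrogen and carries the formal plus charge as drawn. N9 is the terminal nitrogen, with the formal minus charge and no substituent. The partner, `COC(=O)[C:8]#[C:6]C(F)(F)F`, is an internal alkyne, so neither alkyne carbon has a hydrogen on it. C8 bears a methyl ester group, attached through its carbonyl carbon. C6 bears a trifluoromethyl group. Each alkyne carbon therefore has one substituent, and the two substituents are different.

The whole change is written as `N#CC[N:1]=[N+:2]=[N-:9].COC(=O)[C:8]#[C:6]C(F)(F)F>>COC(=O)[c:8]1[n:9][n:2][n:1](CC#N)[c:6]1C(F)(F)F`. Two new bonds join the molecules in the same step: N1-C6 forms, and N9-C8 forms. The nitrogen with the cyanomethyl group thus ends up on the carbon with the trifluoromethyl group, and the terminal nitrogen ends up on the carbon with the ester. The bond between C6 and C8 is a triple bond in the alkyne and a ring bond in the product. The bond between N2 and N9 is also a ring bond in the product.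

The product, `COC(=O)[c:8]1[n:9][n:2][n:1](CC#N)[c:6]1C(F)(F)F`, is a triazole, a five-membered ring of two carbons and three nitrogens. Going round the ring, the atoms run C8, N9, N2, N1, C6 and back to C8. The cyanomethyl group stays on N1, right beside C6 and its trifluoromethyl group. The ester stays on C8, beside N9. N2 and N9 carry no substituent, and the product as drawn has no formal charges.

56 reactions that we have computed ourselves make up a card of this reaction's class: each, as drawn, a 1,3-dipolar cycloaddition of an azide to an alkyne, each with a path that joins its two ends; all of them pair an azide with an internal alkyne or ethyne. Energies are electronic energies at ωB97M-V/def2-TZVP//B3LYP-D3(BJ)/def2-SVP in the gas phase; a barrier counts from the separated molecules. The card's barriers have a median of 20.0 kcal/mol; eight of ten lie between 15.1 kcal/mol and 21.6 kcal/mol. As an estimate for a member left out, the median of the others has a mean absolute error of 2.0 kcal/mol; for 75% of the members it lies within two kcal/mol. The card's estimate for this reaction, made without it, comes to 20.0 kcal/mol. Its calculated barrier is 13.9 kcal/mol. This barrier lies under the lower end of the span in which eight of ten of the card's barriers lie. The estimate came out 6.1 kcal/mol too high, a miss larger than the card's mean error of 2.0 kcal/mol. At the saddle point, N1-C6: between 2.15 Å and 2.30 Å in eight of ten of the card's reactions, 2.23 Å by the card's estimate, 2.08 Å in the calculation; N9-C8: between 2.12 Å and 2.25 Å in eight of ten of the card's reactions, 2.16 Å by the card's estimate, 2.26 Å in the calculation. The saddle point is early, judged by how far the bond changes have come.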